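On the left of `C[CH2:8][OH:9].C/[N:1]=[CH:3]/C1OCCO1>>C[CH:8]=[O:9].C[NH:1][CH2:3]C1OCCO1`, C8 of the alcohol carries a methyl group, the oxygen O9 and the hydrogen H8, and O9 carries H9. In the imine, N1 carries a methyl group and is double-bonded to C3, and C3 carries a ring. That ring has five atoms, three carbons and two oxygens, and it stands unchanged on the right.

What has to change? The bonds H8-C8 and O9-H9 break. The bonds H8-C3 and H9-N1 form. C8-O9 rises to a double bond, and C3-N1 drops to a single bond.

The step drawn here, read from left to right, is an uncatalysed transfer of two hydrogens from an alcohol to an imine.

How high does this one saddle point stand, and can a single number say it? Unless something else is named, barriers are counted from the separated molecules and given in electronic energy, in the gas phase, at ωB97M-V/def2-TZVP//B3LYP-D3(BJ)/def2-SVP. On that count, the calculation gives the step a barrier of 28.7 kcal/mol in electronic energy above the separated molecules at ωB97M-V/def2-TZVP//B3LYP-D3(BJ)/def2-SVP in the gas phase.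

What becomes of that figure when further terms join the electronic energy? Zero-point energy comes in next, and the step has a barrier of 26.8 kcal/mol in electronic energy with zero-point energy above the separated molecules at ωB97M-V/def2-TZVP//B3LYP-D3(BJ)/def2-SVP in the gas phase. Enthalpy comes next, with a barrier of 25.9 kcal/mol in enthalpy above the separated molecules at ωB97M-V/def2-TZVP//B3LYP-D3(BJ)/def2-SVP in the gas phase.

Which figure belongs to free energy, and to which treatment of it? The free energy of activation is the difference in Gibbs free energy between the saddle point and the starting molecules, each in its standard state. In the harmonic treatment the step has a barrier of 39.7 kcal/mol in free energy (harmonic, 1 atm) above the separated molecules at ωB97M-V/def2-TZVP//B3LYP-D3(BJ)/def2-SVP in the gas phase. Treating the low modes separately gives a barrier of 39.8 kcal/mol in free energy (low modes after Grimme, 1 atm) above the separated molecules at ωB97M-V/def2-TZVP//B3LYP-D3(BJ)/def2-SVP in the gas phase.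

What does the standard state change? The harmonic treatment now gives a barrier of 37.8 kcal/mol in free energy (harmonic, 1 M) above the separated molecules at ωB97M-V/def2-TZVP//B3LYP-D3(BJ)/def2-SVP in the gas phase. The treatment of the low modes now gives a barrier of 37.9 kcal/mol in free energy (low modes after Grimme, 1 M) above the separated molecules at ωB97M-V/def2-TZVP//B3LYP-D3(BJ)/def2-SVP in the gas phase.

Where does the step lead? The step has a reaction energy that comes to -4.8 kcal/mol in electronic energy between the minima at the two ends of the path at B3LYP-D3(BJ)/def2-SVP in the gas phase. The step ends with a reaction energy that comes to -4.8 kcal/mol in electronic energy between the minima at the two ends of the path at ωB97M-V/def2-TZVP//B3LYP-D3(BJ)/def2-SVP in the gas phase.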